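`O=[C:7]1[O:8][CH2:6][C@H:1]1c1ccncc1`

The bonds to look at are C1-C7 and C6-O8 in `O=[C:7]1[O:8][CH2:6][C@H:1]1c1ccncc1>>O=[C:7]=[O:8].c1cc([CH:1]=[CH2:6])ccn1`. As drawn, from left to right, this step is a loss of carbon dioxide from a beta-lactone ([2+2] cycloreversion to an alkene). The reactant `O=[C:7]1[O:8][CH2:6][C@H:1]1c1ccncc1` is a four-membered ring of C1, C7, O8 and C6. C7 is the carbonyl carbon, with its other oxygen double-bonded outside the ring. O8 is the ring oxygen and links C7 to C6, a methylene carbon with two hydrogens. C1 carries one hydrogen and a pyridine ring, attached through the carbon opposite the nitrogen, and it is the one stereocentre drawn in the reactant. C1-C7 breaks and C6-O8 breaks, two bonds on opposite sides of the ring that share no atom. On one side, C7 departs with both its oxygens as `O=[C:7]=[O:8]`, and O8-C7 rises to a double bond. On the other side, C1-C6 rises to a double bond, which gives `[CH2:6]=[CH:1]c1ccncc1`, a pyridine with a vinyl group. C6 is now the methylene end of that alkene, and C1 is a stereocentre no more. The barriers told here are electronic energies, all at B3LYP-D3(BJ)/def2-SVP; no structure was relaxed in a solvent model: each such model acts on the gas-phase geometries as they are; as its zero a barrier has the reactant at its lowest located minimum. For this step the calculation gives a barrier of 37.9 kcal/mol in the gas phase and of 37.6 kcal/mol in a conductor-like polarizable continuum model of toluene, a shift of -0.3 kcal/mol with the change of medium. In the class as counted, 172 steps, a median shift of -2.1 kcal/mol is found, and a span of -3.5 kcal/mol to -0.3 kcal/mol for eight of ten; this step is one of the counted; it lies at the upper edge of that span. As for a further step of this class, take 2.1 kcal/mol off its barrier in the gas phase to estimate the one in the conductor-like model of toluene; that estimate has a margin of 1.8 kcal/mol, the span's greatest distance from the median; the margin is as wide as the shift scatters in the class and says nothing of a model's accuracy; with 1.8 kcal/mol of margin on 2.1 kcal/mol, eight cases of ten share the sign of the shift, while its size runs from -3.5 kcal/mol to -0.3 kcal/mol. Worked through for this step, 37.9 kcal/mol less 2.1 kcal/mol equals 35.8 kcal/mol; computed in the conductor-like model of toluene, the barrier is 37.6 kcal/mol, so that 1.8 kcal/mol lies between the two, inside the margin; without the 2.1 kcal/mol of the rule the gap is 0.3 kcal/mol, the smaller of the two: here the 2.1 kcal/mol takes the estimate further off.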